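How high is the barrier to turning the amide bond of this molecule? The answer begins at the drawing: `CC1=CC(=O)CC(C)(C)[C@@]1(O)/C=C/[C:7](C)=[CH:4]\[C:1](=[O:5])[N:6]1[C@H:2](C(=O)O)CC[CH2:3]1`. At the far end lies a six-membered ring with a ketone, a ring double bond, a hydroxyl group and methyl groups, two of them on one ring carbon. The source of coordinates and energies is OrbMol v2, which is a neural network potential. From the ring carbon that holds the hydroxyl group, a chain with two carbon-carbon double bonds runs out. The second of these is C7-C4, with a methyl group on C7, and C4 leads to the carbonyl carbon C1, which carries O5. C1 is bonded to N6, a member of a five-membered ring. The ring neighbours of N6 differ: C2 carries the carboxylic acid group, while C3 is a methylene carbon. The motion is a rotation about the bond from carbon to nitrogen of a tertiary amide. The drawing leaves several questions open. Which ring neighbour of N6 lies beside O5, and by which route does the other take its place? Does N6 keep its three bonds in one plane during the turn? Does C1-N6 keep its length at the transition state? Does the chain beyond C1 stay where it is?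

The side of O5 is held by C2 at the start and by C3 at the end. At the start the torsion angle O5-C1-N6-C2 is about -5°, at the transition state -65°, at the end about -170°, and the torsion O5-C1-N6-C3 reads 58° at the saddle point, against about 170° at the start and about -10° at the end. At the transition state both groups on N6 lean toward O5, one on each face of the carbonyl plane. C1-N6 reads 1.45 Å at the saddle, against 1.36 Å at the start and 1.37 Å at the end. The angle sum at N6 is 360° at the start, about 335° at the saddle and 357° at the end. At the start C1-O5 is 1.22 Å, at the transition state 1.21 Å, at the end 1.22 Å. C1-C4 is 1.49 Å at the start, 1.47 Å at the saddle and 1.50 Å at the end. The group joined through C4-C1 turns as well. The departure from flat about C4-C1 reads about 5° in the transition state, against about 65° at the start and about 75° at the end. Only one of the two paths over the top was followed. What, then, does this route cost? The scale is gas-phase electronic energy, from the starting form, except where stated. The turn has a barrier of 17.1 kcal/mol in electronic energy. The barrier comes from one starting conformer. The step ends 3.4 kcal/mol above its start in electronic energy. The step also has a return barrier of 13.7 kcal/mol in electronic energy. OrbMol v2 stands in for ωB97M-V with def2-TZVPD. Thermal corrections give 17.5 kcal/mol as the free energy of activation at 298 K and one atmosphere (Grimme's treatment of low modes). In free energy at 298 K the end lies at 3.5 kcal/mol against the start.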